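Looking at the two drawn molecules, the forecaster thought at once of a four-centre addition of a carbon-oxygen single bond across one double bond of the allene. Let us put that on the board before we go on. Partner A is `C[C:1](=O)[OH:5]`, which bears C1 and O5, and partner B is `C=[C:9]=[CH:4]C`, which bears C4 and C9. The labelled reaction is `C[C:1](=O)[OH:5].C=[C:9]=[CH:4]C>>C=[C:9]([OH:5])[CH:4](C)[C:1](C)=O`. Reading the drawing, C1-C4 forms and O5-C9 forms, while C1-O5 breaks. The hydroxyl hydrogen stays on O5 throughout, and the product `C=[C:9]([OH:5])[CH:4](C)[C:1](C)=O` carries a ketone at C1 and an enol at C9. The reacting atoms C1, O5, C9 and C4 make a ring of four atoms at the transition state.

Now the forecaster's reasoning. The forecaster argued that a ring this small would align the orbitals poorly, and it reasoned that the price of reaching the saddle point should therefore be high. It thought that polarity would help somewhat, since the acyl carbon should accept the attack of the allene terminus while the departing oxygen would swing onto the central carbon. The forecaster judged the overall change to be roughly thermoneutral or slightly downhill, so it expected a transition state in the middle of the path. For the geometry, the forecaster pictured a stretched forming carbon-carbon bond. It expected the forming oxygen-carbon bond to be somewhat shorter than that, because oxygen attack on the central carbon should lead slightly.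

We turn to the calculation, and we begin with the geometry of the four-membered arrangement. The optimised saddle point has a C1-C4 distance of 2.07 Å at the transition state, and the same pair of atoms ends with a C1-C4 distance of 1.54 Å at the product end of the path. On this carbon-carbon contact, the blind forecast of 2.05 Å for C1-C4 at the transition state was 0.02 Å too short, which counts as a hit. Next we look across the ring at the oxygen. There the structure shows an O5-C9 distance of 1.84 Å. The forecast of 1.95 Å for O5-C9 was 0.11 Å too long, which counts as a hit. The bond that has to go is still on the board: in the calculation we find a C1-O5 distance of 1.35 Å at the reactant end of the path and then a C1-O5 distance of 1.59 Å at the transition state. The motion across the saddle point is marked by a single imaginary frequency of 717i cm-1, and of the stretching of the three forming and breaking bonds in the imaginary mode, O5-C9 makes up 51%.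

How high does all this sit? A word on conventions before the number: energies are given in electronic energy at B3LYP-D3(BJ)/def2-SVP in the gas phase, unless something else is named, and a barrier is counted from the separated molecules. For this saddle point the calculation gives a barrier in electronic energy above the separated molecules at B3LYP-D3(BJ)/def2-SVP in the gas phase that comes to 53.1 kcal/mol. As to that height, the blind forecast of 52.0 kcal/mol for the barrier in electronic energy above the separated molecules at B3LYP-D3(BJ)/def2-SVP in the gas phase was 1.1 kcal/mol too low, which counts as a hit.

What remains is the question of where on the path the saddle point lies, and for that we need bond orders. We fix the terms: by bond order is meant the Wiberg bond order in the IAO basis, by charge the IAO charge. For the two forming bonds, C1-C4 stands at 39% of its change in bond order at the transition state and O5-C9 stands at 39% of its change in bond order. For the breaking bond, C1-O5 stands at 40% of its change in bond order. The double bond of the allene that is being used up shows a bond order of 1.35 for C4-C9. Over the whole ring, on average the three forming and breaking bonds stand at 39% of their change in bond order, and we also read a synchronicity of 0.99 at the transition state. Regarding the place of the saddle point, the blind forecast that the transition state would be central does not hold: the transition state is early.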